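`[H]/N=[CH:2]/[CH:4](C)[CH:9](O)[OH:3]>>C/[CH:4]=[CH:9]/O.[H]/N=[CH:2]/[OH:3]` Of the bonds that form or break, is it the new bond between the hydroxyl oxygen and the imine carbon that has come furthest at the transition state? As drawn, the reactant is an aldimine whose imine carbon is joined to a methyl-bearing carbon, which in turn is joined to a carbon holding two hydroxyl groups. C2-O3 forms, while C4-C2 and C9-O3 break, and an enol and a hydroxy imine result. The reacting atoms form a ring of four atoms at the transition state. In the calculation, the product end of the path is one complex in which the product molecules lie side by side. Bond by bond, the Wiberg order (IAO basis, at B3LYP-D3(BJ)/def2-SVP) at the reactant end of the path, then at the transition state, then at the product end: C2-O3 0.00, 0.71, 1.09; C4-C2 1.01, 0.74, 0.00; C9-O3 0.98, 0.35, 0.00; C9-C4 0.95, 1.11, 1.83. For the hydroxyl oxygen passing from the diol carbon to the imine carbon, the calculation finds that among the bonds that form or break the one furthest along at the transition state is C2-O3, which forms, at 65% of its change in bond order; the one least far along is C4-C2, which breaks, at 27%. Over the bonds that form or break (C2-O3, C4-C2 and C9-O3), and not over those that only change their order, the synchronicity at the transition state comes to 0.76; at 1 all of them would have gone through the same share of their change in bond order. Again reactant end, transition state, product end of the path: the labelled atoms' IAO charges, at B3LYP-D3(BJ)/def2-SVP, in e: C2 0.08, 0.19, 0.24; C4 -0.15, -0.19, -0.22; C9 0.29, 0.25, 0.06; O3 -0.55, -0.52, -0.46. C2 is the imine carbon, doubly bonded to nitrogen and joined in the reactant to the methyl-bearing carbon C4; among the labelled atoms C2 has become more positive by 0.11 e on the way to the transition state, more than any other. Reactant end of the path, transition state, product end: in that order, the sum of the Wiberg orders of the changing bonds that end at one atom: C2 (C2-O3 and C4-C2): 1.01, 1.45, 1.09, the transition state's the highest of the three. Passing the hydroxyl group from C9 to C2 through the ring of four atoms has a 76.8 kcal/mol barrier in electronic energy above the minimum at the reactant end of the path at ωB97M-V/def2-TZVP//B3LYP-D3(BJ)/def2-SVP in the gas phase.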